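What did the forecaster have in hand, and what was missing? It had the two drawn structures, the list of bonds that change, the level and the medium. It had no energy, no length and no bond order. The reactant is `[H]/[N:8]=[CH:3]/C(=C)O[C:4](=C)[CH:2]=O` and the product is `C=C1O[C:4](=C)[CH:3]1[NH:8][CH:2]=O`. Reading the drawings: C4 carries the formyl carbon C2 in the reactant, and in the product C2 sits on N8. C4-C2 breaks, C2-N8 forms, and C4-C3 forms. The new C4-C3 bond closes a four-membered ring that holds the ether oxygen and bears two exocyclic methylene groups.

From this the forecaster reasoned that the formyl group migrates from carbon to nitrogen while the small ring closes. It pictured C2 bridging its old and its new partner. The barrier was expected to be raised by the cost of the forming small ring and of a bridging acyl carbon with two partial bonds. The forecaster thought that C2 should stand roughly midway between its partners, and it reasoned that nitrogen as a good nucleophile would pull the new bond to C2 in somewhat. The ring-closing contact was expected to be the longer of the two forming bonds, since the forecaster assumed that ring closure would trail the migration slightly. With intermediate lengths and a roughly balanced energy, the forecaster concluded that the transition state should lie in the middle of the path.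

What has to be known to begin with? Whether the located stationary point is a true saddle point. The optimised structure has a single imaginary frequency of 819i cm-1, and the reacting atoms form a ring of four atoms.

How long is the ring-closing contact there? The geometry shows C4-C3 measuring 2.06 Å at the transition state. The forecast of 2.10 Å for C4-C3 is 0.04 Å longer than the calculated value and counts as a hit.

And the bond from the formyl carbon to nitrogen? In the same structure one finds C2-N8 measuring 1.64 Å. On this distance, the forecast of 1.95 Å for C2-N8 is 0.31 Å longer than the calculated value. The departing bond completes the geometry, with C4-C2 measuring 1.92 Å.

Lengths alone do not tell how far each bond has come, and a measure has to be fixed for that: the bond orders are of Wiberg's kind, in the IAO basis and the charges are IAO charges, at B3LYP-D3(BJ)/def2-SVP. By that measure, C4-C3 stands at 33% of its change in bond order at the transition state, and C2-N8 stands at 58% of its change in bond order. For the breaking bond, C4-C2 stands at 51% of its change in bond order. On average the three forming and breaking bonds stand at 47% of their change in bond order. Where on the path does that place the saddle point? The blind forecast that the transition state would be central holds: the saddle point is central.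

How high is the climb? A convention is needed before any energy is named: the level is ωB97M-V/def2-TZVP//B3LYP-D3(BJ)/def2-SVP in the gas phase and the energies are given in electronic energy, unless something else is named; a barrier is counted from the minimum at the reactant end of the path. Does the answer depend on the functional? Two other treatments yield a 65.7 kcal/mol barrier in electronic energy above the minimum at the reactant end of the path at B3LYP-D3(BJ)/def2-SVP in the gas phase and a 66.8 kcal/mol barrier in electronic energy above the minimum at the reactant end of the path at M06-2X/def2-TZVP//B3LYP-D3(BJ)/def2-SVP in the gas phase. The reference treatment comes to a 65.8 kcal/mol barrier in electronic energy above the minimum at the reactant end of the path at ωB97M-V/def2-TZVP//B3LYP-D3(BJ)/def2-SVP in the gas phase. Regarding the height, the blind forecast of 42.0 kcal/mol for the barrier in electronic energy above the minimum at the reactant end of the path at ωB97M-V/def2-TZVP//B3LYP-D3(BJ)/def2-SVP in the gas phase lies 23.8 kcal/mol under the calculated value.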